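`Fc1cccc(/[CH:6]=[S+:1]/[O-:8])c1.CS[CH:7]=[CH2:3]`

The reacting atoms at the saddle point form a ring of five: C6, S1, O8, C7 and C3, endo in shape. The step as drawn: `Fc1cccc(/[CH:6]=[S+:1]/[O-:8])c1.CS[CH:7]=[CH2:3]>>CS[C@@H:7]1[O:8][S:1][C@H:6](c2cccc(F)c2)[CH2:3]1`.

Take the partners one at a time. In `[O-:8]/[S+:1]=[CH:6]/c1cccc(F)c1`, C6 carries a hydrogen and a benzene ring with fluorine meta to the point of attachment, and C6 is double-bonded to S1. S1 has a formal plus charge and bears O8, which has a formal minus charge. That gives a chain of three atoms, C6, S1 and O8, with C6 and O8 as its two ends. In `[CH2:3]=[CH:7]SC` there are two alkene carbons: C7 carries a hydrogen and the methylthio group, and C3 is the methylene end.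

Now the product, `CS[C@H:7]1[CH2:3][C@@H:6](c2cccc(F)c2)[S:1][O:8]1`. It has a five-membered ring, and walking round it goes C7, O8, S1, C6, C3 and back to C7. Each end of the chain has met one alkene carbon. C6-C3 forms, joining the carbon with the fluorophenyl ring to the methylene end. O8-C7 forms, so O8 lands on the carbon that bears the methylthio group. That carbon ends up with oxygen and sulfur on it. No bond breaks as drawn. C6-S1 drops to a single bond, and C3-C7 drops to a single bond. O8-S1 is drawn as a single bond on both sides. The formal charges on S1 and O8 are gone in the product, where S1 simply links O8 and C6. C6 and C7 are now stereocentres, each with four different groups. The sulfur of the methylthio group carries no label and stays on C7 throughout.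

No structure was relaxed in a solvent: each number there rests on single points at the gas-phase geometries and is set against the gas phase; energies are electronic, at B3LYP-D3(BJ)/def2-SVP, the barrier counted from the complex of the two partners; 0.5 kcal/mol or less counts as about the same. For this cycloaddition the calculation finds a barrier of 10.9 kcal/mol in the gas phase. With the conductor-like model, acetonitrile leaves the barrier unchanged to the tenth of a kcal/mol; toluene leaves it unchanged to the tenth of a kcal/mol: both count as about the same as in the gas phase. With SMD, acetonitrile lowers the barrier by 0.4 kcal/mol; toluene lowers it by 0.3 kcal/mol: both count as about the same as in the gas phase. For each solvent the two continuum models, the conductor-like one and SMD, give barriers within 0.5 kcal/mol of each other. The charges are IAO charges. The labelled atoms are C6, S1 and O8 of the fluorophenyl partner and C7 and C3 of the alkene partner: C6-C3 and O8-C7 form, and C6-S1 and C3-C7 drop to single bonds. The labelled atoms bear 0.38 e less charge, whatever its sign, at the transition state than at the reactant end of the path. Of every 100 steps computed alike whose labelled atoms bear over 0.10 e less charge, signs aside, at the transition state, acetonitrile in the conductor-like model lowers the barrier in 31, leaves it about the same in 35 and raises it in 34: this step is one of the 35 with about the same barrier; in SMD acetonitrile leaves this step's barrier about the same.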